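What we have on the board is an open chain built around one nitrogen, and here is the whole step with its labels: `C=[CH:6][N:7](N)C[C:9](O)=[CH2:4]>>C=[CH:6][CH2:4][C:9]1(O)C[N:7]1N`. N7 carries three things: an amino group, a vinyl group attached through C6, and a methylene that runs on to C9. C9 bears a hydroxyl group and is double-bonded to the terminal methylene C4, which gives us an enol at that end of the chain. In the product the vinyl group sits on C4, and N7, the methylene and C9 make a three-membered ring. So C6-C4 forms, N7-C9 forms, N7-C6 breaks, and C9-C4 drops to a single bond. At the saddle point the reacting atoms C6, N7, C9 and C4 close a ring of four.

In e, and in the order reactant end of the path, transition state, product end, the labelled atoms bear these IAO charges, at B3LYP-D3(BJ)/def2-SVP: C6 -0.04, 0.01, -0.12; N7 -0.08, -0.07, -0.21; C9 0.22, 0.29, 0.29; C4 -0.41, -0.31, -0.27.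

Let us stay with C4, the unsubstituted end of the enol double bond, whose only heavy-atom neighbour in the starting chain is C9. By the computed charges, among the labelled atoms C4 has become more positive by 0.10 e on the way to the transition state, more than any other. In the product this same carbon is the methylene between the vinyl group and the ring carbon C9.

In the order reactant end of the path, transition state, product end, the bonds that change have these Wiberg orders (IAO basis, at B3LYP-D3(BJ)/def2-SVP): C6-C4 0.00, 0.87, 1.03; N7-C9 0.01, 0.42, 0.95; N7-C6 1.16, 0.80, 0.00; C9-C4 1.82, 1.06, 0.98.

Now to the motion at the top of the path, where N7 has the vinyl carbon on one side and the hydroxyl-bearing carbon on the other in the four-membered ring. From the frequency calculation, the transition state has a single imaginary frequency of 475i cm-1; of the stretching of the three forming and breaking bonds in that mode N7-C9 makes up the largest share, 53%. On the drawing C4 is no end of N7-C9; it sits next to that bond, attached to its carbon end C9. The bond N7-C9 is also the one that closes the three-membered ring of the product, with the amino group still on N7 and the hydroxyl group still on C9.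

For the transfer of the vinyl group from N7 to C4 with this ring closure, the calculation gives an 83.5 kcal/mol barrier in electronic energy above the minimum at the reactant end of the path at ωB97M-V/def2-TZVP//B3LYP-D3(BJ)/def2-SVP in the gas phase.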